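`CC(=O)N1[CH2:1][CH:4]=[C:3](C)[CH2:6]1`

An acetyl group sits on the nitrogen of a five-membered ring of one nitrogen and four carbons. C1 and C6 flank that nitrogen, and each carries a hydrogen that leaves: H1 on C1, H6 on C6. A methyl group sits on C3, next to C6, and a double bond joins C3 to C4. The step as drawn is `CC(=O)N1[CH2:1][CH:4]=[C:3](C)[CH2:6]1>>CC(=O)n1[cH:1][cH:4][c:3](C)[cH:6]1.[H][H]`. As drawn, from left to right, this step is a loss of dihydrogen from a five-membered ring (a 1,4-elimination across the ring). Two carbon-hydrogen bonds must go: H1-C1 and C6-H6 break, while H1-H6 forms.

From these structures the forecaster reasoned that the two bonds to carbon would break and H1-H6 would form in a single event with no intermediate, so the path should run in one stage through one transition state. The forecaster argued that two strong carbon-hydrogen bonds would have to weaken well before the new bond could compensate, mistaking that bond for a weak one, though the bond in dihydrogen is stronger than either of them. It thought that the two departing hydrogens would start far apart. It reasoned that the acetyl group would dampen the push of the nitrogen toward the developing ring system, and that the methyl group on C3 would help slightly. The forecaster argued that the carbon-hydrogen bonds would have to lengthen first, and that H1-H6 would become real only once the hydrogens had moved off their carbons. H1-C1 should therefore change before H1-H6. The forecaster judged that the carbon-hydrogen bonds would be partly broken at the saddle point while H1-H6 would already be fairly short, and it concluded that the transition state should be central.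

For what follows, unless something else is named, an energy here is an electronic energy at B3LYP-D3(BJ)/def2-SVP in the gas phase, and a barrier is counted from the minimum at the reactant end of the path. Bond orders are Wiberg bond orders in the IAO basis. How many stages does the path have? The blind forecast that the path would run in one stage holds: the path has a single stage. The atoms to follow are H1 and H6. At 27% of the stretch of the path in which the bonds change the electronic energy at B3LYP-D3(BJ)/def2-SVP in the gas phase is 55.3 kcal/mol above the minimum at the reactant end of the path, with H1-H6 at 1.25 Å (bond order 0.24), H1-C1 at 1.41 Å (0.63), C6-H6 at 1.42 Å (0.63). Where does the transition state lie? The transition state lies at 36% of the stretch of the path in which the bonds change. The climb to it comes out as a 61.3 kcal/mol barrier in electronic energy above the minimum at the reactant end of the path at ωB97M-V/def2-TZVP//B3LYP-D3(BJ)/def2-SVP in the gas phase. Next to it stands a 58.5 kcal/mol barrier in electronic energy above the minimum at the reactant end of the path at B3LYP-D3(BJ)/def2-SVP in the gas phase. The blind forecast of 42.0 kcal/mol for the barrier in electronic energy above the minimum at the reactant end of the path at B3LYP-D3(BJ)/def2-SVP in the gas phase was 16.5 kcal/mol too low. How far have the bonds come at the transition state? The blind forecast that the transition state would be central holds: judged by how far the bond changes have come at the transition state, 46% on average (under 40% early, over 60% late), the transition state is central; the per cent of the stretch says where it lies on the way, which is another measure. In what sequence do H1-C1 and H1-H6 change? The blind forecast that H1-C1 would change before H1-H6 along the path does not hold: along the path H1-C1 and H1-H6 change together. As for C6-H6, along the path C6-H6 and H1-C1 change together, and C6-H6 and H1-C1 are about equally far along at the transition state. The bond to look at now is H1-H6. At 99% of the stretch of the path in which the bonds change the electronic energy at B3LYP-D3(BJ)/def2-SVP in the gas phase is 29.1 kcal/mol above the minimum at the reactant end of the path, with H1-H6 at 0.77 Å (bond order 0.93), H1-C1 at 2.13 Å (0.04), C6-H6 at 2.13 Å (0.05). At 99% of that stretch the path is not yet at its end: the energy there lies 13.7 kcal/mol above the minimum at the product end of the path. The calculation gives a 15.4 kcal/mol reaction energy in electronic energy between the minima at the two ends of the path at B3LYP-D3(BJ)/def2-SVP in the gas phase.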